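`Cl[c:3]1nc[cH:8][n:2][n:7]1.COc1cccc(C[C:5]#[CH:4])c1`

Two carbon-carbon bonds have to be made, C3-C4 and C8-C5, and two ring bonds have to be broken, C3-N7 and N2-C8, in the reaction as drawn: `Cl[c:3]1nc[cH:8][n:2][n:7]1.COc1cccc(C[C:5]#[CH:4])c1>>COc1cccc(C[c:5]2[cH:8]cn[c:3](Cl)[cH:4]2)c1.[N:2]#[N:7]`. As drawn, from left to right, this step is a Diels-Alder reaction of a triazine or pyridazine with an alkyne in which dinitrogen leaves in the same kinetic step. From the saddle point the path followed at this level leads down to the aromatic ring and dinitrogen; at the bicyclic adduct's geometry, far below the saddle point, it crosses a nearly flat shelf, falling only a little, without stopping at a minimum: on this path cycloaddition and loss of dinitrogen are one step. One reactant is a triazine, a six-membered ring of three carbon and three nitrogen atoms. In ring order from C3 stand an unlabelled nitrogen, an unlabelled carbon bearing hydrogen, C8, N2 and N7, and N7 closes the ring onto C3. C3 carries the chlorine atom and has a nitrogen neighbour on each side. C8 carries a hydrogen atom and has N2 as a neighbour. C3 and C8 stand opposite each other across the ring, and N2 and N7 form the adjacent pair of ring nitrogens that lies on one side between them. The other reactant is a terminal alkyne. C4 is its end carbon and carries a hydrogen atom. C5 carries a methylene group, which links the alkyne to a benzene ring with a methoxy group in the meta position. N2 and N7 end up as dinitrogen, where N7-N2 is a triple bond. The triple bond C4-C5 of the alkyne becomes a bond of a new six-membered ring. That ring holds five carbon atoms and one nitrogen atom, the unlabelled one; in it C3 bears the chlorine atom, C4 and C8 each a hydrogen atom, and C5 the methylene group. Harmonic frequencies, geometries and energies all come from B3LYP-D3(BJ)/def2-SVP; ideal gases, 1 atm each, 298.15 K; both barriers are heights above the separated molecules; throughout this class two molecules meet at the saddle point. A free energy of activation holds more than the electronic barrier: the changes in zero-point energy and thermal enthalpy, and the entropy change times minus the temperature. This step shows 16.5 kcal/mol as electronic barrier and 31.6 kcal/mol in free energy, hence a correction of +15.1 kcal/mol. Taken alone the entropy term amounts to +14.8 kcal/mol; joining two freely moving molecules into one unit at the saddle point trades translation and rotation for vibration. 296 steps counted for the class: a median correction of +14.1 kcal/mol, four in five between +12.9 kcal/mol and +15.4 kcal/mol; this step's correction lies inside that range. Once 14.1 kcal/mol was added, the electronic barrier came within the margin, 1.3 kcal/mol, of the barrier in free energy in at least four of five counted steps; estimate a further step likewise. Here: 30.6 kcal/mol by the sum, 31.6 kcal/mol by the calculation: 1.0 kcal/mol apart, inside the margin.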